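Which bonds have to be made and broken in this step, `C[C:2]([CH3:4])=[CH:9][N-:10][N+:5]#[C:3]c1cccc(Cl)c1>>C[C:2](=[CH2:4])/[CH:9]=[N:10]\[N:5]=[CH:3]\c1cccc(Cl)c1`?

One bond has to be made, H4-C3, and one has to be broken, H4-C4. As drawn, from left to right, this step is a [1,6] shift of hydrogen from a methyl group, cis to the dipole on the far carbon of the vinyl group, to the nitrile carbon of an N-vinyl nitrile imine, giving an azine. This shift is one of two rival steps of this nitrile imine, and this calculation does not show it to beat the other, ring closure to a 4H-pyrazole.

The left side is a nitrile imine, a neutral molecule with two formal charges: the positive one on N5, the negative one on N10, with N5-C3 drawn as a triple bond. C3 bears the meta-chlorophenyl ring and, on this side, carries no hydrogen. C4 is a methyl carbon holding H4 and two further hydrogens, and C2 bears the second methyl group. The right side is an azine with no formal charge on any atom. The former H4 now stands on C3, beside the aryl ring, and C4 is a methylene end with two hydrogens. The new H4-C3 bond lies at the far end of the chain from C4, with C2, C9, N10 and N5 between the two carbons. C4-C2 rises to a double bond, and C2-C9 drops to a single bond. C9-N10 rises to a double bond, and N5-C3 drops to a double bond.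

Both reaction energies are differences between the reactant and the product, each at its lowest located minimum, product side less reactant side; in this class one molecule becomes another; the level is B3LYP-D3(BJ)/def2-SVP in the gas phase, for geometries and harmonic frequencies too. This step has an electronic reaction energy of -20.3 kcal/mol; with zero-point energy it stands at -19.3 kcal/mol: a correction of +1.0 kcal/mol. Zero-point energy is what vibrations hold even at absolute zero, and the correction is its change from the reactant side to the product side; the number of molecules stays the same, so no free motion is traded for vibration: the correction comes from vibrations that have grown stiffer or softer. Whatever the class, over 17,607 computed steps in which one molecule becomes another, the largest with 26 non-hydrogen atoms, the median correction is 0.0 kcal/mol, four in five from -0.9 kcal/mol to +1.9 kcal/mol; for a step whose class is not counted, that gives the rule by the count of molecules: the electronic reaction energy as it stands, margin 1.9 kcal/mol. In this one class 99 steps are counted: median correction +0.7 kcal/mol, four fifths of them between +0.3 kcal/mol and +1.0 kcal/mol; this step lies at the upper end of that range. The reaction energy with zero-point energy of a further step of this class is estimated as its electronic reaction energy plus 0.7 kcal/mol, the margin being 0.4 kcal/mol (how far that range reaches from its median: at least four in five of the counted steps stay within that margin); it is the correction's spread that the margin measures: how accurate the reaction energy is at this level is another matter; this class's margin exceeds half of its median correction (0.4 kcal/mol against 0.7 kcal/mol): four in five counted steps are corrected the same way, by anything from +0.3 kcal/mol to +1.0 kcal/mol, so the class's rule gives the sign rather than the amount. Worked on this step, the rule by the count of molecules keeps -20.3 kcal/mol; the calculation has -19.3 kcal/mol; the two lie 1.0 kcal/mol apart, inside the count's margin of 1.9 kcal/mol. With the class known, -20.3 kcal/mol plus 0.7 kcal/mol comes to -19.6 kcal/mol, which leaves 0.3 kcal/mol to the computed -19.3 kcal/mol, inside the class's margin of 0.4 kcal/mol; the nearer estimate is the class's.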